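`[CH:7]#[N+:8][NH-:6].CC[C:3](C)=[CH2:4]>>CC[C@:3]1(C)[CH:7]=[N:8][NH:6][CH2:4]1`

`[CH:7]#[N+:8][NH-:6].C[C:3]([N+](=O)[O-])=[CH2:4]>>C[C@:3]1([N+](=O)[O-])[CH:7]=[N:8][NH:6][CH2:4]1`

Taken from left to right as drawn, each of the two reactions is a 1,3-dipolar cycloaddition of a nitrile imine to an alkene.

Both reactions have the same nitrile imine on the left-hand side, `[CH:7]#[N+:8][NH-:6]`, with a triple bond C7-N8 and with N6 attached to N8. Its partner in the ethyl member is `CC[C:3](C)=[CH2:4]`, and in the nitro member it is `C[C:3]([N+](=O)[O-])=[CH2:4]`: each is an alkene with a C3-C4 double bond, a terminal methylene carbon at C4, and a methyl group on C3. The right-hand side is one five-membered ring, `CC[C@:3]1(C)[CH:7]=[N:8][NH:6][CH2:4]1` for the ethyl member and `C[C@:3]1([N+](=O)[O-])[CH:7]=[N:8][NH:6][CH2:4]1` for the nitro member, made up of C3, C7, N8, N6 and C4. C7-C3 and N6-C4 are the two new bonds. C7-N8 drops to a double bond, and C3-C4 drops to a single bond. The one group changed is the group on C3: ethyl in the ethyl member, nitro in the nitro member. On both sides of each reaction it sits directly on C3, an atom whose bonds change.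

For both members the reaction energy is taken between the separate, relaxed molecules of the two sides, right-hand side less left-hand side; lower means further towards the negative; at 1.0 kcal/mol or less apart, two reaction energies are too close to call; only the level changes; the reaction energies stay electronic and in the gas phase; structures are not part of the comparison: reactants and products are those optimised at B3LYP-D3(BJ)/def2-SVP for both levels.

At B3LYP-D3(BJ)/def2-SVP the reaction energy of the ethyl member is -60.4 kcal/mol and that of the nitro member -61.6 kcal/mol; the difference comes to 1.2 kcal/mol, and the lower value belongs to the nitro member.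

At ωB97M-V/def2-TZVP, -65.6 kcal/mol is computed as the reaction energy of the ethyl member, -66.6 kcal/mol as that of the nitro member; with a difference of 1.0 kcal/mol no lower member is named.

On paper, the nitro member's reaction forwards and the ethyl member's backwards add up to an exchange, whose energy is the nitro member's reaction energy less the ethyl member's.

The step from B3LYP-D3(BJ)/def2-SVP to ωB97M-V/def2-TZVP changes the reaction energy of the ethyl member by -5.2 kcal/mol and that of the nitro member by -5.0 kcal/mol: the difference goes from -1.2 kcal/mol to -1.0 kcal/mol, a change of 0.2 kcal/mol.

For 178 counted pairs from 213 reactions of the class, the median sizes are 5.2 kcal/mol for the shift of a reaction energy and 0.6 kcal/mol for the change of a difference; in eight pairs out of ten the change stays at 1.0 kcal/mol or less; a lower member can be named at B3LYP-D3(BJ)/def2-SVP in 123 pairs: at ωB97M-V/def2-TZVP the same member is lower in 103, the other in 3, and the call is too close in 17; this pair is one of the pairs counted for the class.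

Looking ahead to the next pair of this class, carry the difference at B3LYP-D3(BJ)/def2-SVP over unchanged; eight times out of ten the difference at ωB97M-V/def2-TZVP lies within 1.0 kcal/mol of that; the ranking is kept in 103 of 123 ranked pairs; for a single reaction energy the median shift is 5.2 kcal/mol: at least twice a difference's 0.6 kcal/mol; the accuracy of either level is not what these counts test.

The rule, applied to this pair, misses by 0.2 kcal/mol, within the 1.0 kcal/mol allowed; the nitro member lies lower at B3LYP-D3(BJ)/def2-SVP, while at ωB97M-V/def2-TZVP no lower member can be named.

How often such an estimate holds was counted on some computed cases of the class; for further cases it may hold less often.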